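Let us put the reaction on the board: `[C@H]12O[C@@]3([C:3]#[CH:1])[C@@H](C2=O)[C@@]2(C)[C@@H](CO1)C(=O)O[C@H](C2)[C@@]3(O)C.[N+:9](=[N-:2])=[N:4]C1CCCCC1>>C[C@@]1(O)[C@@]2([c:3]3[n:2][n:9][n:4](C4CCCCC4)[cH:1]3)O[C@H]3OC[C@H]4C(O[C@@H]1C[C@]4([C@@H]2C3=O)C)=O`. The forecaster's first thought on seeing these structures was that distorting the two partners would be the main cost, and that the weak interaction between their orbitals would repay it only in part. The forecaster was shown the structures, the bonds that change, the method and the questions, but no number. The forecaster reasoned from the barrier it would expect of a simple alkyl azide and an unactivated alkyne. The forecaster argued that the ether oxygen on the fully substituted carbon beside the alkyne should help slightly by lowering the alkyne's acceptor orbitals. It thought the cage around C3 would work against that help. The forecaster assumed that contacts between the azide and the hydroxyl or carbonyl groups might stabilise the partners in the gas phase, and that some of this stabilisation would be lost at the transition state. The forecaster judged that these effects would roughly cancel.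

For the geometry, the forecaster reasoned that the bond to N2 would normally be the shorter contact because that nitrogen should be less hindered and, it mistakenly thought, carry more of the nucleophilic density, though in an azide the nucleophilic end is the substituted nitrogen, N4. It argued that the quaternary centre next to C3 should hold that contact back. It thought that C1 could approach N4 freely with only hydrogen on it. The forecaster concluded that C3-N2 would be the slightly shorter contact at a mildly asynchronous transition state.

Now we turn to the calculation. As drawn, the step is a cycloaddition of an azide to a terminal alkyne that gives the 1,4-triazole. On the board, C1 is the terminal alkyne carbon and bears the hydrogen, while C3 is the internal alkyne carbon and stands on the cage. N4 bears the cyclohexyl group, and N2 is the terminal azide nitrogen. In the product, C1-N4 and C3-N2 are new bonds, and the triazole ring carries the cyclohexyl group on N4.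

The origin of the energies and geometries is OrbMol v2, a neural network potential. The potential was fitted to ωB97M-V/def2-TZVPD. Energies and geometries both include a correction from a small network taught on similar steps at the potential's target DFT level. For all that follows, counting starts at the partners' complex, with gas-phase electronic energy. Over the whole step we have an energy of reaction of -74.3 kcal/mol between the minima at either end. The saddle point itself presents a 24.9 kcal/mol barrier. The blind forecast of 21.0 kcal/mol for the barrier came out 3.9 kcal/mol too low. Only one starting arrangement and conformer of the partners was followed.

Let us look at the bonds in that saddle point. For our purposes, Wiberg bond orders and charges are those of GFN2-xTB. The two forming bonds show a C1-N4 bond order of 0.26 at the transition state beside a C3-N2 bond order of 0.24. Inside the partners we find a C1-C3 bond order of 2.59 and an N9-N2 bond order of 2.07.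

Next come the distances, and we take the product first. The optimised product structure has C1-N4 measuring 1.35 Å at the product end and C3-N2 measuring 1.36 Å at the path's product end. The saddle point has C1-N4 measuring 2.11 Å. The guess of 2.20 Å for C1-N4 lay 0.09 Å too long. Its partner bond on the board has C3-N2 measuring 2.22 Å in the transition state. The guess of 2.15 Å for C3-N2 proved 0.07 Å too short. The forecast that C3-N2 would be the shorter contact did not hold. A hydrogen bond that is not drawn joins a hydroxyl hydrogen to N2 in the transition structure and at the end.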